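Which bonds have to change in `C[C:4](C)=[O+:9][O-:5].N#CCC(CC#N)[SH:2]>>C[C:4](C)([O:9][OH:5])[S:2]C(CC#N)CC#N`, and what is each molecule on the two sides?

Two bonds have to be made, C4-S2 and O5-H2, and one has to be broken, S2-H2. As drawn, from left to right, this step is an addition of the S-H bond of a single thiol molecule across a carbonyl oxide, computed in the gas phase. Start with the left side. The carbonyl oxide `C[C:4](C)=[O+:9][O-:5]` has the reacting row C4, O9, O5: C4 carries two methyl groups and a double bond to O9, O9 carries the formal positive charge, and O5, at the end of the row, carries the formal negative charge. The thiol `N#CCC([SH:2])CC#N` has its sulfur, S2, bound to H2 and to a carbon that also bears one hydrogen and two cyanomethyl arms. On the right side stands one molecule, `C[C:4](C)([O:9][OH:5])[S:2]C(CC#N)CC#N`, with no formal charges. In it, S2 is bound to C4 and to the carbon with the cyanomethyl arms. H2 passes from S2 to O5. The row now ends in a hydroperoxy group on C4, with O9 and O5 as its oxygens and H2 at its end. C4-O9 drops to a single bond. C4 now holds four single bonds: two to its methyl groups, one to S2 and one to O9.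

All energies are electronic energies in the gas phase; the geometries come from B3LYP-D3(BJ)/def2-SVP and stay the same at both levels; reaction energies are differences between the separate, relaxed molecules of the two sides. The reaction energy of this step is -43.2 kcal/mol at B3LYP-D3(BJ)/def2-SVP, -37.6 kcal/mol at B3LYP-D3(BJ)/def2-TZVP: the reaction energy shifts by +5.6 kcal/mol. Over 92 counted steps of this class, the same change of level shifts the reaction energy by +6.0 kcal/mol in the median, by +5.2 kcal/mol to +7.4 kcal/mol in eight of ten; this step is among those counted and lies inside that span. On a further step of the class, the class's rule gives that step's reaction energy at B3LYP-D3(BJ)/def2-TZVP as the one at B3LYP-D3(BJ)/def2-SVP plus 6.0 kcal/mol, allowing 1.4 kcal/mol, as far as that span reaches from the median; that margin is on the change of level alone. On this step: -43.2 kcal/mol plus 6.0 kcal/mol gives -37.2 kcal/mol; the calculation at B3LYP-D3(BJ)/def2-TZVP has -37.6 kcal/mol, a gap of 0.4 kcal/mol, inside the margin; without the median shift the two values lie 5.6 kcal/mol apart.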